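`COC[C@]1(C(=O)OC)C[C@H:4]2[CH:7]=[N:5][C@@H:6]1[N:1]=[N:3]2`

Notes to self on what "the barrier" means for this bicycle. The two reacting carbons are the bridgeheads C4 and C6, each with one hydrogen. C6 is bonded to a quaternary ring carbon that carries a methoxymethyl group and a methyl ester. C4 is bonded to a ring methylene, and that methylene leads on to the same quaternary carbon. The three bridges are N1=N3, C7=N5 and the methylene with the quaternary carbon.

As drawn: `COC[C@]1(C(=O)OC)C[C@H:4]2[CH:7]=[N:5][C@@H:6]1[N:1]=[N:3]2>>COC[C@]1(C(=O)OC)C[CH:4]=[CH:7][N:5]=[CH:6]1.[N:3]#[N:1]`. The step drawn here, read from left to right, is a retro-Diels-Alder loss of dinitrogen from the bicyclic adduct of an azine and an alkene.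

Reading across the arrow, two bonds break, C4-N3 and N1-C6, and N3 and N1 leave as dinitrogen. C4-C7 rises to a double bond, C6-N5 rises to a double bond, N1-N3 rises to a triple bond, and N5-C7 drops to a single bond. The organic product is a six-membered ring.

So, for this one saddle point: how high is it, and how many correct numbers can go by the name of barrier? What does the kind of energy do to the figure? What does the method do, on unchanged geometries? And what does a continuum do?

What follows is electronic energy at ωB97M-V/def2-TZVP on geometries from B3LYP-D3(BJ)/def2-SVP in the gas phase wherever nothing else is named, with each barrier counted from the reactant at its lowest located minimum. The starting point is a barrier in electronic energy above the reactant at its lowest located minimum at ωB97M-V/def2-TZVP//B3LYP-D3(BJ)/def2-SVP in the gas phase that comes to 13.6 kcal/mol.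

Now up the ladder of energy kinds. Next comes a barrier in electronic energy with zero-point energy above the reactant at its lowest located minimum at ωB97M-V/def2-TZVP//B3LYP-D3(BJ)/def2-SVP in the gas phase that comes to 11.8 kcal/mol. Enthalpy is the following rung, with a barrier in enthalpy above the reactant at its lowest located minimum at ωB97M-V/def2-TZVP//B3LYP-D3(BJ)/def2-SVP in the gas phase that comes to 12.0 kcal/mol. The free energy of activation is the Gibbs free energy of the saddle point minus that of the reactant. The calculation arrives at a barrier in free energy (harmonic, 1 atm) above the reactant at its lowest located minimum at ωB97M-V/def2-TZVP//B3LYP-D3(BJ)/def2-SVP in the gas phase that comes to 11.7 kcal/mol. The treatment of the low modes brings a barrier in free energy (low modes after Grimme, 1 atm) above the reactant at its lowest located minimum at ωB97M-V/def2-TZVP//B3LYP-D3(BJ)/def2-SVP in the gas phase that comes to 11.7 kcal/mol. Moving the standard state gives a barrier in free energy (harmonic, 1 M) above the reactant at its lowest located minimum at ωB97M-V/def2-TZVP//B3LYP-D3(BJ)/def2-SVP in the gas phase that comes to 11.7 kcal/mol. On the low-mode side, there is a barrier in free energy (low modes after Grimme, 1 M) above the reactant at its lowest located minimum at ωB97M-V/def2-TZVP//B3LYP-D3(BJ)/def2-SVP in the gas phase that comes to 11.7 kcal/mol.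

The same ladder also exists at the level of the geometries. There, going from electronic energy to electronic energy with zero-point energy at B3LYP-D3(BJ)/def2-SVP in the gas phase lowers the barrier, counted from the reactant at its lowest located minimum, by 1.8 kcal/mol, and going from electronic energy to enthalpy at B3LYP-D3(BJ)/def2-SVP in the gas phase lowers the barrier, counted from the reactant at its lowest located minimum, by 1.6 kcal/mol. For the free energy, going from electronic energy to free energy (harmonic, 1 atm) at B3LYP-D3(BJ)/def2-SVP in the gas phase lowers the barrier, counted from the reactant at its lowest located minimum, by 1.9 kcal/mol.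

Now hold the structures still and swap the method: the barrier in electronic energy above the reactant at its lowest located minimum in the gas phase, always with the saddle point and the minima on both sides as optimised at B3LYP-D3(BJ)/def2-SVP, comes to 9.5 kcal/mol at B3LYP-D3(BJ)/def2-SVP, 12.7 kcal/mol at PBE0-D3(BJ)/def2-TZVP, 13.6 kcal/mol at ωB97X-D/6-311+G(d,p), 13.4 kcal/mol at ωB97X-D/def2-TZVP and 13.6 kcal/mol at ωB97M-V/def2-TZVP. Measured against the geometry's own level, in electronic energy in the gas phase, the change from B3LYP-D3(BJ)/def2-SVP to PBE0-D3(BJ)/def2-TZVP//B3LYP-D3(BJ)/def2-SVP raises the barrier, counted from the reactant at its lowest located minimum, by 3.2 kcal/mol. Taking the next one, in electronic energy in the gas phase, the change from B3LYP-D3(BJ)/def2-SVP to ωB97X-D/6-311+G(d,p)//B3LYP-D3(BJ)/def2-SVP raises the barrier, counted from the reactant at its lowest located minimum, by 4.1 kcal/mol. For the last comparison, in electronic energy in the gas phase, the change from B3LYP-D3(BJ)/def2-SVP to ωB97X-D/def2-TZVP//B3LYP-D3(BJ)/def2-SVP raises the barrier, counted from the reactant at its lowest located minimum, by 3.9 kcal/mol.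

Solvent shifts go last. Going from the gas phase to a conductor-like polarizable continuum model of toluene at B3LYP-D3(BJ)/def2-SVP, in electronic energy, moves the barrier, counted from the reactant at its lowest located minimum, by 1.0 kcal/mol, which counts as about the same, and going from the gas phase to the SMD (solvation model based on density) continuum model of toluene at B3LYP-D3(BJ)/def2-SVP, in electronic energy, raises the barrier, counted from the reactant at its lowest located minimum, by 1.3 kcal/mol. Going from the gas phase to a conductor-like polarizable continuum model of acetonitrile at B3LYP-D3(BJ)/def2-SVP, in electronic energy, raises the barrier, counted from the reactant at its lowest located minimum, by 1.8 kcal/mol, and going from the gas phase to the SMD (solvation model based on density) continuum model of acetonitrile at B3LYP-D3(BJ)/def2-SVP, in electronic energy, raises the barrier, counted from the reactant at its lowest located minimum, by 2.4 kcal/mol.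

Where does the step lead? The path closes with a reaction energy in electronic energy between the minima at the two ends of the path at ωB97M-V/def2-TZVP//B3LYP-D3(BJ)/def2-SVP in the gas phase that comes to -33.6 kcal/mol. The geometry's own method returns a reaction energy in electronic energy between the minima at the two ends of the path at B3LYP-D3(BJ)/def2-SVP in the gas phase that comes to -31.4 kcal/mol.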